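The problem as it is set: the five-membered ring of `C[C@H]1CNC(=O)O1` gives a three-membered ring and a triatomic fragment, `C[C@H:7]1C[NH:9][C:8](=O)[O:1]1>>C[C@H:7]1C[NH:9]1.O=[C:8]=[O:1]`. How high is the barrier above the reactant, and which of C7-O1 and C7-N9 is further along at the transition state? The answer is wanted in the following convention.

The data set of Grambow, Pattanaik and Green gives the saddle point and the energies at B97-D3/def2-mSVP: electronic energies in the gas phase, each side as the set optimised it, the molecules of a side together as one complex. Ours, at B3LYP-D3(BJ)/def2-SVP on the set's geometries, are the bond orders (Wiberg, IAO basis), the IAO charges and any energy named at that level. The set checked that the motion of the imaginary mode fits the bonds that change, and it reports no path followed down from the saddle point.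

The solution begins with the drawn structures. In the reactant, C7 carries the methyl group and is bonded to the ring oxygen O1; O1 and N9 are both bonded to the carbonyl carbon C8. In the products, C7-N9 is a new bond, C7-O1 is lost and N9-C8 is lost. The four atoms C7, O1, C8 and N9 therefore make up the reacting ring at the saddle point.

How high is the barrier? The forecaster reasoned that the lone pair on nitrogen is shared with the carbonyl group and would be a poor nucleophile. It reasoned that the ring would force the nitrogen to approach C7 in an unfavourable mode of displacement. The closing of a three-membered ring was expected to add to the cost, with no catalyst and no charge to help. The calculation gives a barrier of 63.7 kcal/mol above the reactant. On this height: the blind forecast of 58.0 kcal/mol for the barrier lies 5.7 kcal/mol under the calculated value. For the other direction the calculation gives a reverse barrier of 48.1 kcal/mol above the products' complex. The balance of the step is a reaction energy of 15.6 kcal/mol.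

How far has each bond come at the saddle point? The forecaster expected the new bond to be long there, since it thought that ring closure would come after the loosening of the carbon-oxygen bond. The amide-type bond should, in the forecaster's view, be stretched beyond its usual length but not severed, since the forecaster pictured the carbonyl unit as only beginning to straighten. The calculated geometry has lengths of 2.12 Å for C7-N9 and 2.59 Å for C7-O1 and 1.49 Å for N9-C8 at the transition state. On the forming bond: the forecast of 2.10 Å for C7-N9 is 0.02 Å shorter than the calculated value and counts as a hit. On the carbon-nitrogen bond that breaks: the forecast of 1.75 Å for N9-C8 is 0.26 Å longer than the calculated value. For reference, the calculation places N9-C8 at 1.39 Å in the reactant and C7-O1 at 1.45 Å. The bond orders give each bond's share: C7-O1 has made 88% of its change in bond order at the transition state, and C7-N9 has made 45% of its change in bond order. For the third bond, N9-C8 has made 25% of its change in bond order.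

In short: a barrier of 63.7 kcal/mol above the reactant at B97-D3/def2-mSVP; C7-O1 further along than C7-N9 at the transition state.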